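`Fc1cccc([N:2]=[N+:5]=[N-:7])c1.CC(=O)[C:9]#[CH:3]`

The bonds that have to be made are N2-C9 and N7-C3 in `Fc1cccc([N:2]=[N+:5]=[N-:7])c1.CC(=O)[C:9]#[CH:3]>>CC(=O)[c:9]1[n:2](-c2cccc(F)c2)[n:5][n:7][cH:3]1`. Neither molecule loses an atom: every atom of `[N-]=[N+]=Nc1cccc(F)c1` and of `C#CC(C)=O` reappears in `CC(=O)c1cnnn1-c1cccc(F)c1`. In the azide, `Fc1cccc([N:2]=[N+:5]=[N-:7])c1`, N2 is the nitrogen bonded to the fluorinated benzene ring, N5 is the central nitrogen with the formal positive charge, and N7 is the terminal nitrogen with the formal negative charge. In the alkyne, `CC(=O)[C:9]#[CH:3]`, C9 carries the acetyl group and C3 carries the terminal hydrogen, with a triple bond between them. N2 thus ends up bonded to the acetyl-bearing carbon, while N7 ends up bonded to the carbon that holds the hydrogen. The drawn product holds a five-membered ring of three nitrogens and two carbons, with the aryl group on one ring nitrogen and the acetyl group on the neighbouring ring carbon. The new ring links the azide's two end nitrogens, N2 and N7, across the two alkyne carbons, C9 and C3, and N5 stands between N2 and N7 and gains no new bond of its own. C9-C3 and N5-N7 end as bonds of that ring. The carbon-oxygen double bond and the carbon-fluorine bond stand unchanged on both sides of the drawing.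

As drawn, from left to right, this step is a 1,3-dipolar cycloaddition of an azide to an alkyne.

What follows is electronic energy at B3LYP-D3(BJ)/def2-SVP in the gas phase, with each barrier counted from the complex of the two partners, wherever nothing else is named. The charges are IAO charges and the bond orders are of Wiberg's kind, in the IAO basis. The path runs in one stage.

Where does the transition state lie? The transition state is reached at 30% of the stretch of the path in which the bonds change. The atoms to look at there are N2 with C9 and N7 with C3: the point at 30% of the stretch of the path in which the bonds change has an electronic energy at B3LYP-D3(BJ)/def2-SVP in the gas phase of 17.9 kcal/mol above the complex of the two partners, with 2.26 Å for N2-C9 (bond order 0.23), 2.05 Å for N7-C3 (0.37). How high is the barrier? The climb comes out as a barrier that comes to 17.9 kcal/mol in electronic energy above the complex of the two partners at B3LYP-D3(BJ)/def2-SVP in the gas phase. Beside it stands a barrier that comes to 22.6 kcal/mol in electronic energy above the complex of the two partners at ωB97M-V/def2-TZVP//B3LYP-D3(BJ)/def2-SVP in the gas phase. How far have the bond changes come at that saddle point? Judged by how far the bond changes have come at the transition state, 23% on average (under 40% early, over 60% late), the transition state is early; the per cent of the stretch says where it lies on the way, which is another measure.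

What do N2-C9 and N7-C3 look like on the product side of the transition state? The point at 99% of the stretch of the path in which the bonds change has an electronic energy at B3LYP-D3(BJ)/def2-SVP in the gas phase of 49.3 kcal/mol below the complex of the two partners, with 1.44 Å for N2-C9 (bond order 1.16), 1.38 Å for N7-C3 (1.30). The point at 99% of that stretch is not the path's end: its energy stands 14.0 kcal/mol above the minimum at the product end of the path. The calculation gives a -63.3 kcal/mol reaction energy in electronic energy between the minima at the two ends of the path at B3LYP-D3(BJ)/def2-SVP in the gas phase.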